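`C[C:8](C)=[CH:2][NH:5][CH:7]=O`

C8-C7 has to form and N5-C7 has to break, and the reaction as drawn is `C[C:8](C)=[CH:2][NH:5][CH:7]=O>>[H]/[N:5]=[CH:2]/[C:8](C)(C)[CH:7]=O`. By its class are meant the steps of two public data sets, computed anew, that share its pattern of bonds formed, broken and changed in order between the same elements.

Going through the reactant atom by atom, for my own later use. It's a formamide with an alkene on its nitrogen. N5 bears one hydrogen and has two carbon neighbours: C7, the formyl carbon, and C2, the alkene carbon. C7 bears one hydrogen and a doubly bonded oxygen. C2 bears one hydrogen and is double-bonded to C8, and C8 carries two methyl groups and no hydrogen. The drawing has no ring and no formal charge.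

Reading the labels across the arrow, the formyl carbon C7 has to come off N5 and attach to C8, two bonds along the chain, keeping its own hydrogen and oxygen. So N5-C7 breaks and C8-C7 forms. The other two changes sit at C2: C8-C2 drops to a single bond and N5-C2 rises to a double bond. No hydrogen changes its atom. At the saddle point the reacting atoms C8, C2, N5 and C7 form a ring of four atoms.

New in the product are the C8-C7 bond and the double bond N5-C2, which makes it an aldehyde and an imine in one molecule. C8 now bears four carbon neighbours: two methyl groups, C2 and C7. N5 bears its hydrogen and C2 alone.

Both barriers are electronic energies in the gas phase, counted from the minimum at the reactant end of the path, on geometries from B3LYP-D3(BJ)/def2-SVP. The barrier of this step: 67.8 kcal/mol at B3LYP/def2-SVP; 67.3 kcal/mol at B3LYP-D3(BJ)/def2-SVP; the move, -0.5 kcal/mol. That move has a median of -0.1 kcal/mol in its class (196 steps computed alike) and runs from -1.3 kcal/mol to +0.7 kcal/mol in eight of ten: this step lies inside that span. The class's median move, -0.1 kcal/mol, is small: what counts on a next step of this class computed alike is the allowance: the barrier at B3LYP/def2-SVP with the median added came within 1.2 kcal/mol of the barrier at B3LYP-D3(BJ)/def2-SVP in eight of ten or more of these steps. For this step too the sum came within the allowance: 67.7 kcal/mol, 0.4 kcal/mol from its barrier at B3LYP-D3(BJ)/def2-SVP; without the median added the miss is 0.5 kcal/mol; this step is itself among the 196 steps counted.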